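What could a forecaster see here, and what could it not? It had the structures, the bonds that change, the level and the medium. It had no number from the calculation, so every length and every energy had to be reasoned toward. The step as drawn is `CCO[C:1]1=[CH:6][N:4](C)[C:9](=[O:2])[C:5]1=O>>CCO[C:1](/[CH:6]=[N:4]/C)=[C:5]=O.[C-:9]#[O+:2]`. The step drawn here, read from left to right, is a loss of carbon monoxide from a pyrrole-2,3-dione to an imidoylketene.

What can be read off the drawing? The ring of the reactant has five atoms: C1, C6, N4, C9 and C5. The ethoxy group stands on C1, the methyl group on N4, and C9 carries O2. Two bonds break, N4-C9 and C9-C5, and C9 leaves with O2 as a diatomic molecule. In the open chain that remains, N4-C6 rises to a double bond, C5-C1 rises to a double bond, and C1-C6 drops to a single bond; in the leaving molecule, C9-O2 rises to a triple bond.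

What has to be known is how far each breaking bond has stretched at the saddle point, how late that point lies, and how high it stands. The forecaster reasoned that a bond between two carbonyl carbons would be weak. C9-C5 should then stretch further than N4-C9. It argued that the nitrogen lone pair would reinforce N4-C9 through delocalization into the carbonyl on C9, so that bond should stretch less. The forecaster reasoned that two sigma bonds would be lost and the conjugated dione disrupted before the new double bonds repaid the cost. The forecaster thought the release of carbon monoxide would help, yet it judged that the transition state would lie late on the path. The forecaster guessed a value for the barrier and a length for each breaking bond.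

Is there an intermediate between the two sides, or a single saddle point? The path runs in one stage, and the saddle point has a single imaginary frequency of 162i cm-1.

How long is the bond from N4 to the leaving carbon? The path opens with N4-C9 measuring 1.38 Å at the reactant end of the path. The optimised saddle point has N4-C9 measuring 2.19 Å at the transition state. The forecast of 1.80 Å for N4-C9 was 0.39 Å too short.

The other breaking bond needs the same check. The path opens with C9-C5 measuring 1.57 Å at the reactant end of the path, and the saddle point has C9-C5 measuring 2.24 Å at the transition state. The forecast of 2.05 Å for C9-C5 was 0.19 Å too short. The guess that C9-C5 would stretch further does not hold: it remains the longer bond, but N4-C9 has lengthened more.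

Which atoms carry the motion across the saddle point? Of the stretching of the two breaking bonds in the imaginary mode, N4-C9 makes up 40%; of the stretching of the two breaking bonds in the imaginary mode, C9-C5 makes up 60%.

How much bonding remains across those two distances? By bond order is meant the Wiberg bond order in the IAO basis, by charge the IAO charge, at B3LYP-D3(BJ)/def2-SVP. On that measure, the bond order of N4-C9 at the transition state, 0.25, and that of C9-C5, 0.25, are about the same. And the bonds that take over in the chain? The saddle point shows an N4-C6 bond order of 1.74 at the transition state and a C5-C1 bond order of 1.45. Beside them stand a C1-C6 bond order of 1.15 and a C9-O2 bond order of 2.38.

Where does the electron density go? Each charge needs its starting value beside it. For the leaving carbon the path opens with a charge of 0.38 e on C9 at the reactant end of the path, and the saddle point has a charge of 0.21 e on C9 at the transition state. For the ring nitrogen the path opens with a charge of -0.16 e on N4 at the reactant end of the path, and the saddle point has a charge of -0.25 e on N4 at the transition state.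

How far along does all this place the saddle point? N4-C9 stands at 80% of its change in bond order, and C9-C5 stands at 71% of its change in bond order. On average the two breaking bonds stand at 76% of their change in bond order, and the calculation assigns a synchronicity of 0.94 at the transition state. The blind forecast that the transition state would be late holds: the transition state is late.

That leaves the cost, and a cost needs a convention. Barriers are counted from the reactant at its lowest located minimum; unless something else is named they are given in electronic energy with zero-point energy, in the gas phase, at ωB97X-D/def2-SVP//B3LYP-D3(BJ)/def2-SVP. What separates the two sides? The calculation arrives at a reaction energy in electronic energy with zero-point energy between the separate, relaxed molecules of the two sides at ωB97X-D/def2-SVP//B3LYP-D3(BJ)/def2-SVP in the gas phase that comes to 42.4 kcal/mol. For the saddle point itself the path has a 51.1 kcal/mol barrier in electronic energy with zero-point energy above the reactant at its lowest located minimum at ωB97X-D/def2-SVP//B3LYP-D3(BJ)/def2-SVP in the gas phase. The blind forecast of 37.0 kcal/mol for the barrier in electronic energy with zero-point energy above the reactant at its lowest located minimum at ωB97X-D/def2-SVP//B3LYP-D3(BJ)/def2-SVP in the gas phase was 14.1 kcal/mol too low. On the same geometries the more reliable ωB97M-V/def2-TZVP puts this step's barrier 9.3 kcal/mol lower than ωB97X-D/def2-SVP does. For steps of this kind ωB97M-V/def2-TZVP puts the reaction energy about 13 kcal/mol lower than ωB97X-D/def2-SVP does, which would make it about +29 kcal/mol with zero-point energy for this step.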